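The bonds to be made and broken are named by the atom labels of the reaction as drawn, `c1c[cH:4][n:8][n:2][cH:9]1.C[C:3]#[C:6]Br>>C[c:3]1[cH:9]cc[cH:4][c:6]1Br.[N:2]#[N:8]`: C9-C3 and C4-C6 form, C9-N2 and N8-C4 break. The step drawn here, read from left to right, is a Diels-Alder reaction of a triazine or pyridazine with an alkyne in which dinitrogen leaves in the same kinetic step. From the saddle point the path followed at this level leads down to the aromatic ring and dinitrogen and passes the bicyclic adduct's geometry without stopping at a minimum. The left side holds two molecules. In pyridazine, `c1c[cH:4][n:8][n:2][cH:9]1`, a six-membered ring contains four carbons and the adjacent nitrogens N2 and N8; C9 is bonded to N2, C4 to N8, and each of these two carbons bears one hydrogen. In the alkyne, `C[C:3]#[C:6]Br`, a triple bond joins C3 and C6; C3 bears a methyl group and C6 a bromine atom. The right side also holds two molecules. One is a benzene ring, `C[c:3]1[cH:9]cc[cH:4][c:6]1Br`, built from the four carbons of pyridazine and the two of the alkyne. In it C3 and C6 are ring neighbours, the new bond C9-C3 links a hydrogen-bearing carbon to the methyl-bearing one, and the new bond C4-C6 links a hydrogen-bearing carbon to the bromine-bearing one. The other is dinitrogen, `[N:2]#[N:8]`, in which N2 and N8 are joined by a triple bond, with no carbon attached. Electronic energies in the gas phase are used throughout; the two levels differ in how the energy is computed, not in the structures: the geometries are those of B3LYP-D3(BJ)/def2-SVP; by reaction energy is meant the difference between the separate, relaxed molecules of the two sides. From B3LYP-D3(BJ)/def2-SVP to ωB97M-V/def2-TZVP this step's reaction energy goes from -102.4 kcal/mol to -105.8 kcal/mol; that is a shift of -3.4 kcal/mol. For this class (156 counted steps), the shift has its median at -2.1 kcal/mol; -3.2 kcal/mol to -1.1 kcal/mol holds eight of ten; this step is among those counted and lies under that span. As to a further step of the class, take 2.1 kcal/mol off its reaction energy at B3LYP-D3(BJ)/def2-SVP to estimate the one at ωB97M-V/def2-TZVP, give or take 1.1 kcal/mol, as far as that span reaches from the median; it is the shift's spread that the margin measures: how near either level comes to the true value is another matter. Applied to this step, the rule turns -102.4 kcal/mol into -104.5 kcal/mol (less 2.1 kcal/mol); at ωB97M-V/def2-TZVP the calculation gives -105.8 kcal/mol, 1.3 kcal/mol away, outside the margin.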